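A: Begin with what the forecaster could see. It had the drawn reactant `C#CC[CH2:9][NH:5][CH:6]=O`, the two products `[H]/N=C\CC#C` and `C=O`, the list of bonds that change, and the question. It had no geometry and no energy of any kind.

B: And what do the drawings alone say?

A: H9 sits on C9, the carbon next to N5, and N5 carries the formyl carbon C6. C9-H9 breaks, C6-H9 forms, C6-N5 breaks. The reacting atoms H9, C9, N5 and C6 close a ring of four atoms at the transition state.

B: How did the forecaster get from that ring to a barrier?

A: The forecaster reasoned that a hydrogen bridging two carbons across the nitrogen between them would find poor orbital overlap in so tight a ring. It expected the climb to lie above that of a hydrogen shift through a wider ring. The forecaster thought the carbonyl oxygen on C6 would help the transfer somewhat, but that it could not make up for the tightness of the ring.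

B: And for the geometry?

A: The forecaster pictured a transition state fairly symmetric in its bond orders. It expected C6-N5 to be stretched already, and it expected H9 to stand roughly midway between its two carbons. The forecaster assumed that the reaction energy would be near zero or mildly positive, so it expected a central transition state.

B: Then start with the hydrogen. Where does it stand on the side that it leaves?

A: The optimised structures have C9-H9 measuring 1.10 Å at the reactant end of the path, then C9-H9 measuring 1.68 Å at the transition state. The forecast of 1.36 Å for C9-H9 came out 0.32 Å too short.

B: And on the side where it arrives?

A: At the saddle point, C9-H9 at the transition state, 1.68 Å, is longer than C6-H9, 1.31 Å.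

B: Next the bond from the nitrogen to the formyl carbon.

A: Here the calculation finds C6-N5 measuring 1.36 Å at the reactant end of the path and C6-N5 measuring 1.65 Å at the transition state. On this length, the forecast of 1.98 Å for C6-N5 came out 0.33 Å too long.

B: Which motion carries the system over the saddle?

A: The saddle point has a single imaginary frequency of 1143i cm-1. Within it, of the stretching of the three forming and breaking bonds in the imaginary mode, C9-H9 makes up 55%, and of the stretching of the three forming and breaking bonds in the imaginary mode, C6-N5 makes up 4%.

B: Lengths are one scale. How far have the bonds come by bond order?

A: A word on terms: by bond order is meant the Wiberg bond order in the IAO basis, by charge the IAO charge, at B3LYP-D3(BJ)/def2-SVP. On that scale C9-H9 has made 74% of its change in bond order at the transition state, and C6-N5 has made 48% of its change in bond order. For the arriving hydrogen, C6-H9 has made 62% of its change in bond order.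

B: And over all three?

A: On average the three forming and breaking bonds stand at 61% of their change in bond order. As to the place of the saddle point on the path, the blind forecast that the transition state would be central does not hold: the transition state is late.

B: Does the path show any stop on the way?

A: The path runs in one stage, and along the path C9-H9 and C6-H9 change together.

B: Now the energies. What is the convention?

A: For these, what follows is electronic energy at ωB97M-V/def2-TZVP on geometries from B3LYP-D3(BJ)/def2-SVP in the gas phase wherever nothing else is named, with each barrier counted from the minimum at the reactant end of the path. The two ends of the path are separated by a reaction energy in electronic energy between the minima at the two ends of the path at ωB97M-V/def2-TZVP//B3LYP-D3(BJ)/def2-SVP in the gas phase that comes to 37.6 kcal/mol. At this level, the reaction energy is more positive than the forecaster assumed.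

B: And how high is the climb?

A: The saddle point stands at a barrier of 89.9 kcal/mol in electronic energy above the minimum at the reactant end of the path at ωB97M-V/def2-TZVP//B3LYP-D3(BJ)/def2-SVP in the gas phase. The blind forecast of 66.0 kcal/mol for the barrier in electronic energy above the minimum at the reactant end of the path at ωB97M-V/def2-TZVP//B3LYP-D3(BJ)/def2-SVP in the gas phase came out 23.9 kcal/mol too low.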